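`CC(=O)[C:8](=[CH2:2])[CH2:5][O:4][C:1](C(F)(F)F)=[NH:6]`

Six atoms make up the ring in which the bonds change: N6, C1, O4, C5, C8 and C2. I write the step down: `CC(=O)[C:8](=[CH2:2])[CH2:5][O:4][C:1](C(F)(F)F)=[NH:6]>>CC(=O)[C:8]([CH2:2][NH:6][C:1](C(F)(F)F)=[O:4])=[CH2:5]`. I read the left side. C2 is a methylene end, double-bonded to C8. C5 is bonded to C8 and carries O4. O4 is bonded to C1. C1 carries the trifluoromethyl group and a double bond to N6, and N6 carries one hydrogen. The acetyl group on C8 stands outside the ring.

Now the right side. N6-C2 forms. O4-C5 breaks. C1-O4 rises to a double bond, and N6-C1 drops to a single bond. C5-C8 rises to a double bond, and C8-C2 drops to a single bond. C5 ends as the new methylene end.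

The step drawn here, read from left to right, is a [3,3]-sigmatropic rearrangement of an allylic imidate to an amide (the Overman type).

At the saddle point these six atoms lie in a chair. That gives me the shape. Three questions stay open. How high is that saddle point? From which minimum do I count it? How far does the number move when the geometries stay and the level changes?

I fix my convention now: unless something else is named, barriers are counted from the reactant at its lowest located minimum and given in electronic energy, in the gas phase, at ωB97M-V/def2-TZVP//B3LYP-D3(BJ)/def2-SVP. I start with the plain count, and for this step the calculation gives a 34.0 kcal/mol barrier in electronic energy above the reactant at its lowest located minimum at ωB97M-V/def2-TZVP//B3LYP-D3(BJ)/def2-SVP in the gas phase.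

Next, the starting point. One molecule reacts here. The minimum at the reactant end of the path is a starting point of its own. Counted from it, I have a 34.0 kcal/mol barrier in electronic energy above the minimum at the reactant end of the path at ωB97M-V/def2-TZVP//B3LYP-D3(BJ)/def2-SVP in the gas phase.

Now the level. I keep the geometries and swap the energy method. Side by side, the barrier in electronic energy above the reactant at its lowest located minimum in the gas phase, always with the saddle point and the minima on both sides as optimised at B3LYP-D3(BJ)/def2-SVP, comes to 30.9 kcal/mol at B3LYP-D3(BJ)/def2-SVP, 31.1 kcal/mol at B3LYP/6-31G(d), 35.5 kcal/mol at M06-2X/def2-TZVP, 34.5 kcal/mol at ωB97X-D/def2-TZVP and 34.0 kcal/mol at ωB97M-V/def2-TZVP.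

I take the comparisons one at a time. I begin with this one: with B3LYP-D3(BJ)/def2-SVP as the reference, B3LYP/6-31G(d)//B3LYP-D3(BJ)/def2-SVP moves the barrier, counted from the reactant at its lowest located minimum, by no more than 0.2 kcal/mol, in electronic energy in the gas phase: the two values count as about the same. I move to the next: with B3LYP-D3(BJ)/def2-SVP as the reference, M06-2X/def2-TZVP//B3LYP-D3(BJ)/def2-SVP gives a barrier, counted from the reactant at its lowest located minimum, that is 4.6 kcal/mol higher, in electronic energy in the gas phase. I close the set with this one: with B3LYP-D3(BJ)/def2-SVP as the reference, ωB97X-D/def2-TZVP//B3LYP-D3(BJ)/def2-SVP gives a barrier, counted from the reactant at its lowest located minimum, that is 3.6 kcal/mol higher, in electronic energy in the gas phase.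

Where does the step lead? I end at the amide on the right side of the drawing.

The path has a reaction energy of -20.3 kcal/mol in electronic energy between the minima at the two ends of the path at B3LYP-D3(BJ)/def2-SVP in the gas phase.

The step has a reaction energy of -18.3 kcal/mol in electronic energy between the minima at the two ends of the path at ωB97M-V/def2-TZVP//B3LYP-D3(BJ)/def2-SVP in the gas phase.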